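The two starting molecules are `Cl[c:8]1o[cH:1][cH:7][cH:9]1` and `N#C[C:5](C#N)=[CH2:4]`. The first is a five-membered ring with one oxygen atom; both carbon atoms next to that oxygen, C8 and C1, are reacting atoms. C8 bears the chlorine atom, C1 bears a hydrogen atom, and C9 and C7 lie between them. In the second molecule the double bond joins C5, which carries both cyano groups, to C4, a plain methylene end. The two ends of each molecule are unlike, so the molecules can be joined in two ways.

On the ortho path C8-C5 forms and C1-C4 forms, which places the dicyano carbon next to the chlorine-bearing carbon in `N#C[C:5]1(C#N)[CH2:4][C@@H:1]2[CH:7]=[CH:9][C@@:8]1(Cl)O2`. On the meta path C8-C4 forms and C1-C5 forms, which places the methylene carbon next to the chlorine-bearing carbon in `N#C[C:5]1(C#N)[CH2:4][C@@:8]2(Cl)[CH:9]=[CH:7][C@@H:1]1O2`. On both paths the reacting atoms form a ring of six atoms at the transition state. On both, C9-C7 rises to a double bond, while C8-C9, C7-C1 and the bond between C4 and C5 each drop to a single bond.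

From the structures one would expect the methylene carbon C4 to bond tightly to one of the two carbon atoms next to oxygen, with C5 trailing. The forecaster reasoned that positive charge would then build up on the other carbon atom next to oxygen. It reasoned that with C4 on C1 this charge would fall on C8, where a chlorine lone pair and the ring oxygen could both support it. With C4 on C8 the charge would fall on C1, which the forecaster thought would have the oxygen alone to help. The closeness of the two cyano groups to chlorine on the ortho path was expected to weigh against that path only in part, since the forecaster pictured C8-C5 as the long contact there. The forecaster expected that the ortho path would have the lower barrier.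

For what follows, energies are given in electronic energy at ωB97M-V/def2-TZVP//B3LYP-D3(BJ)/def2-SVP in the gas phase, unless something else is named, and a barrier is counted from the separated molecules. On the order of the two barriers, the blind forecast that the ortho path would have the lower barrier holds: the barrier in electronic energy above the separated molecules at ωB97M-V/def2-TZVP//B3LYP-D3(BJ)/def2-SVP in the gas phase on the ortho path, 12.0 kcal/mol, is lower than that on the meta path, 13.2 kcal/mol. As to the size of the separation: the blind forecast of 2.0 kcal/mol for the gap by which the ortho path would lie below the other, both barriers taken in electronic energy above the separated molecules at ωB97M-V/def2-TZVP//B3LYP-D3(BJ)/def2-SVP in the gas phase, came out 0.8 kcal/mol too large, which counts as a hit.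

The geometries come next. The optimised ortho saddle point shows 2.75 Å for C8-C5 and 1.86 Å for C1-C4 at the ortho transition state. Its meta counterpart has 1.88 Å for C8-C4 and 2.55 Å for C1-C5 at the meta transition state. For bond progress and charges, by bond order is meant the Wiberg bond order in the IAO basis, by charge the IAO charge, at B3LYP-D3(BJ)/def2-SVP. In the calculation, C1-C4 is further along than C8-C5 at the ortho transition state, and the ortho transition state is early. Likewise, at the meta transition state, C8-C4 is further along than C1-C5, and the meta transition state is central.

The barrier in electronic energy above the separated molecules at ωB97M-V/def2-TZVP//B3LYP-D3(BJ)/def2-SVP in the gas phase of the meta path lies 1.2 kcal/mol above that of the ortho path. By these barriers, the ortho path is favoured over the meta path, of the paths computed. For the products, the computed result is that the reaction energy in electronic energy between the separate, relaxed molecules of the two sides at ωB97M-V/def2-TZVP//B3LYP-D3(BJ)/def2-SVP in the gas phase on the meta path, -15.5 kcal/mol, is lower than that on the ortho path, -14.2 kcal/mol.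

The charges on the two ring carbon atoms next to oxygen remain. For the chlorine-bearing carbon, the charge on C8 at the ortho transition state, 0.19 e, and that at the meta transition state, 0.17 e, are about the same. For the hydrogen-bearing carbon, the charge on C1 at the ortho transition state, 0.06 e, is more negative than that at the meta transition state, 0.10 e. Which charge on C1 goes with the lower barrier?

In this pair the lower barrier in electronic energy above the separated molecules at ωB97M-V/def2-TZVP//B3LYP-D3(BJ)/def2-SVP in the gas phase goes with the less positive charge on C1 at the transition state.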